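`C=[C:3]([N:4]=[CH2:1])[N:2](N)N`

One bond has to be made: N2-C1 forms, and as the structures are drawn nothing breaks. The starting molecule is `C=[C:3]([N:4]=[CH2:1])[N:2](N)N`. In it C3 carries three things: a terminal methylene group through a double bond, the imine nitrogen N4, and the amine nitrogen N2, which itself bears two amino groups. N4 is doubly bonded to the methylene carbon C1.

The product is `[CH2-][C:3]1=[N:4][CH2:1][N+:2]1(N)N`. N2 is already joined to C3, C3 to N4 and N4 to C1, so the new bond closes a ring of four atoms: C1, N2, C3 and N4. In the drawing N2 now has a positive formal charge, and the methylene carbon outside the ring has a negative one. The double bond that stood between N4 and C1 is drawn between C3 and N4 in the ring, and the double bond from C3 to the methylene carbon outside the ring has become a single bond.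

Three questions are open. How high does the energy stand at chosen points along the way, and how long is N2-C1 there? Where on the path does the transition state lie? And does the change of the bonds come in one go or in separate parts?

Two conventions come in here, ahead of any number. For the energies, barriers are counted from the minimum at the reactant end of the path; unless something else is named they are given in electronic energy, in the gas phase, at B3LYP-D3(BJ)/def2-SVP. For the bonds, bond orders are Wiberg bond orders in the IAO basis.

The thing to look at in the molecule is the distance between the amine nitrogen and the imine carbon, and how much of a bond there is between them. The calculation gives a point in the opening part of the stretch: at 28% of the stretch of the path in which the bonds change the electronic energy at B3LYP-D3(BJ)/def2-SVP in the gas phase is 36.6 kcal/mol above the minimum at the reactant end of the path, with N2-C1 at 2.15 Å (bond order 0.18).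

What of the course of the change as a whole? The calculation finds that along the path the bonds change in one stage.

Where is the new bond midway between absent and made? According to the calculation, N2-C1 is half changed at 56% of the stretch of the path in which the bonds change.

Where does the top of the path lie? The calculation finds that the transition state comes at 68% of that stretch. On the character of that saddle point, judged by how far the bond changes have come, the transition state is late.

The next place to look is just beyond the top, again at the nitrogen-carbon distance across the four-membered ring and at its bond order. There the calculation finds that at 74% of the stretch of the path in which the bonds change the electronic energy at B3LYP-D3(BJ)/def2-SVP in the gas phase is 47.5 kcal/mol above the minimum at the reactant end of the path, with N2-C1 at 1.81 Å (bond order 0.62).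

How high, then, is the climb from the open-chain minimum to the saddle point? For the path itself the calculation gives a barrier in electronic energy above the minimum at the reactant end of the path at B3LYP-D3(BJ)/def2-SVP in the gas phase that comes to 47.7 kcal/mol. On the same geometries a second treatment of the energy gives a barrier in electronic energy above the minimum at the reactant end of the path at ωB97M-V/def2-TZVP//B3LYP-D3(BJ)/def2-SVP in the gas phase that comes to 46.6 kcal/mol.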